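`CC1(C)[C@@H]2CC[C@@]1(c1nc(-c3ccccc3)no1)[C:4](=[O:1])C2.[RuH:5]<-1<-2<-3<-4<-5<-6([N](CC[NH2:3]6)S(c6ccc(C)cc6)(=O)=O)<-[c]6(C(C)C)[cH]1[cH]2[c]5([cH]4[cH]36)C`

My organic partner is a bridged bicyclic ketone. Its carbonyl carbon C4 carries O1 and is bonded to a bridgehead bearing a phenyl-substituted oxadiazole, and the bridge carbon beside that bridgehead carries two methyl groups. Here is the step: `CC1(C)[C@@H]2CC[C@@]1(c1nc(-c3ccccc3)no1)[C:4](=[O:1])C2.[RuH:5]<-1<-2<-3<-4<-5<-6([N](CC[NH2:3]6)S(c6ccc(C)cc6)(=O)=O)<-[c]6(C(C)C)[cH]1[cH]2[c]5([cH]4[cH]36)C>>CC1(C)[C@@H]2CC[C@@]1(c1nc(-c3ccccc3)no1)[C@H:4]([OH:1])C2.[Ru:5]<-1<-2<-3<-4<-56(<-[cH]7[c]5([cH]1[cH]4[c]3(C)[cH]27)C(C)C)[N](S(=O)(=O)c1ccc(C)cc1)CC[NH:3]6`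

At the start Ru5 carries cymene and a tosylated ethylenediamine. The two drawn molecules make up one complex at the start and at the end. The neural network potential OrbMol v2 produced both geometries and energies. I read the metal next: H5 sits on Ru5, and H3 sits on N3, which is bonded to Ru5. What happens here is the reduction of a carbonyl group by a ruthenium hydride and the amine bound beside it. By the drawing, C4-H5 and O1-H3 form, and Ru5-H5 and N3-H3 break.

The forecaster was given the structures, the type of step, the method and a remark on the start, and no number. The forecaster reasoned that the sulfonamide nitrogen and the cymene ring made the hydride on Ru5 fairly electron-rich, while the metal acidified the proton on N3. It judged that both hydrogens could move through one cyclic array without a separate ion pair, with hydride transfer to C4 leading and proton transfer to O1 lagging, as nothing in the gas phase stabilised charge. It expected a saddle point early to central for the carbon and oxygen, with H5 still near the metal. It reasoned that the rigid cage and the quaternary neighbour of C4 hindered the approach of the metal fragment, and that this strain outweighed the pull of the electron-poor heteroaryl ring on C4. It therefore raised its barrier above that of a simple ketone. For the energy change, it weighed the lost carbonyl pi bond, the electron-deficient metal and the added crowding at C4 against amido donation to the metal and a hydrogen bond from the new alcohol, and it judged the step slightly uphill.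

Now the calculation. OrbMol v2 was fitted to ωB97M-V/def2-TZVPD, and a small network taught at this level on like steps corrected the electronic energies. I take the energies first. Values are gas-phase electronic energy, counted from the starting minimum. The step passes through a saddle point 15.3 kcal/mol above the start. The start is one located arrangement of the partners, in one conformer, which need not be the lowest. On the barrier the forecaster named 13.0 kcal/mol, which is 2.3 kcal/mol too low. The end lies 3.3 kcal/mol above the start. That leaves 12.0 kcal/mol for the reverse step. For the end minus the start the guess was 3.0 kcal/mol, 0.3 kcal/mol too low. Zero-point energy is missing from the electronic energies, and a hydrogen moves in this step.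

Then the bonds. No bond lengths are given for the start and the end, as too few were checked. I check the hydride first. C4-H5 is 1.21 Å at the top of the barrier, and Ru5-H5 comes to 1.91 Å at the top of the barrier. For C4-H5 at the transition state the forecast came to 1.55 Å, 0.34 Å too long. The forecast of 1.75 Å for Ru5-H5 in the transition state ended up 0.16 Å too short. Where is the proton? O1-H3 is 1.36 Å at the top of the barrier, and at the top of the barrier N3-H3 comes to 1.15 Å. The hydride still bridges metal and carbon at the saddle point, nearer to carbon, while the proton is on the move. I read the rest of the frame. At the top of the barrier O1-C4 comes to 1.32 Å, and Ru5-N3 is 2.09 Å at the top of the barrier. The angle Ru5-H5-C4 measures 149° at the top of the barrier, and the angle N3-H3-O1 is 162° at the top of the barrier. One last point stays open for me. A stop on the way, at an ion pair in which only the hydride has moved, is not ruled out by this method, and it would mean a second saddle point.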